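Take one member as your model and look at what sits on the reacting atoms: `[CH:4]#[N+:8][CH2-:3].Clc1cccc(C[C:9]#[CH:7])c1>>Clc1cccc(C[C:9]2=[CH:7][CH:4]=[N:8][CH2:3]2)c1`. On the left you have `[CH:4]#[N+:8][CH2-:3]`, a chain of three heavy atoms. C4 carries one hydrogen, N8 in the middle carries the formal plus charge, and C3 is a methylene end with the formal minus charge. On the right stands the alkyne `[CH:7]#[C:9]Cc1cccc(Cl)c1`. C7 is its terminal carbon and carries one hydrogen. C9 is the inner carbon of the triple bond, and it carries a methylene group. In this member that methylene bears the 3-chlorophenyl ring.

What happens to these atoms? Two bonds form, C4-C7 and C3-C9, and no bond breaks in the drawing. Notice who meets whom: C3, the methylene end of the chain, bonds to C9, the carbon with the substituent, and C4 bonds to the terminal carbon C7. The product `Clc1cccc(C[C:9]2=[CH:7][CH:4]=[N:8][CH2:3]2)c1` holds a five-membered ring. Follow it round with your finger. From C9 you go to C7 by a double bond, from C7 to C4 by a single bond, from C4 to N8 by a double bond, from N8 to C3 by a single bond, and from C3 back to C9 by a single bond. The formal charges of the chain are gone from the drawing. This is the same in all eight members.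

So what differs from member to member? Only the alkyne, and only at one place. C9 carries a methylene group in every member, and the varied group sits on that methylene. It stays there in the product, and it is bonded to no reacting atom. Sort the members by the atom that joins the varied group to the methylene. In three members it is a ring carbon: the 3-chlorophenyl, 4-methylphenyl and 4-methoxyphenyl members. In four it is a carbon outside any ring: the benzyl, dimethoxymethyl, difluoromethyl and (trimethylsilyl)methyl members. Among these four, the carbon bears a phenyl ring, two oxygen atoms, two fluorine atoms and a silicon atom, in that order. In the fluoro member the atom on the methylene is fluorine itself. Keep this sorting in your notes, you will use it three times.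

Three questions are open. How high is the barrier in each member? What does the transition state look like from member to member? And what about the energy of the whole reaction?

Before any number, one convention: unless something else is named, an energy here is an electronic energy at ωB97M-V/def2-TZVP on geometries from B3LYP-D3(BJ)/def2-SVP in the gas phase, and a barrier is counted from the complex of the two partners. How high are the barriers, then? The lowest barrier in electronic energy above the complex of the two partners at ωB97M-V/def2-TZVP//B3LYP-D3(BJ)/def2-SVP in the gas phase in the series is 8.8 kcal/mol, for the fluoro member. Now turn to the three members with a ring on the methylene. Here comes a 13.8 kcal/mol barrier in electronic energy above the complex of the two partners at ωB97M-V/def2-TZVP//B3LYP-D3(BJ)/def2-SVP in the gas phase for the 3-chlorophenyl member. The barrier in electronic energy above the complex of the two partners at ωB97M-V/def2-TZVP//B3LYP-D3(BJ)/def2-SVP in the gas phase for the 4-methylphenyl member, 13.5 kcal/mol, and that for the 4-methoxyphenyl member, 13.6 kcal/mol, are about the same. Next, the four members with a carbon outside a ring. The barrier in electronic energy above the complex of the two partners at ωB97M-V/def2-TZVP//B3LYP-D3(BJ)/def2-SVP in the gas phase for the benzyl member, 14.2 kcal/mol, and that for the dimethoxymethyl member, 14.7 kcal/mol, are about the same. Beside these two the calculation places a 12.3 kcal/mol barrier in electronic energy above the complex of the two partners at ωB97M-V/def2-TZVP//B3LYP-D3(BJ)/def2-SVP in the gas phase for the difluoromethyl member. Then comes a 13.4 kcal/mol barrier in electronic energy above the complex of the two partners at ωB97M-V/def2-TZVP//B3LYP-D3(BJ)/def2-SVP in the gas phase for the (trimethylsilyl)methyl member. Across the eight members you are looking at a range of 5.9 kcal/mol between the lowest and the highest value of the barrier in electronic energy above the complex of the two partners at ωB97M-V/def2-TZVP//B3LYP-D3(BJ)/def2-SVP in the gas phase in the series.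

Now go to the saddle point itself, and you need a second convention for that: the bond orders are of Wiberg's kind, in the IAO basis and the charges are IAO charges, at B3LYP-D3(BJ)/def2-SVP. Where on the path does it lie? The transition state is early in all eight members. How far have the new bonds come? The two forming bonds have made 19% of their change in bond order on average at the transition state of the fluoro member. Beside it, the two forming bonds have made 21% of their change in bond order on average at the transition state of the benzyl member. Which of the two new bonds has come further? C4-C7 and C3-C9 are about equally far along at the transition state of the fluoro member, and at the transition state of the benzyl member, C3-C9 and C4-C7 are about equally far along. How evenly do the two change? Three of the optimised structures carry a synchronicity of 0.93 at the transition state of the fluoro member, a synchronicity of 0.96 at the transition state of the (trimethylsilyl)methyl member and a synchronicity of 0.99 at the transition state of the benzyl member.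

What about a distance? Take C3-C9, the bond that closes onto the substituted carbon, and ask how long it is at the saddle point in each member. In rising order of the length of C3-C9 at the transition state: the (trimethylsilyl)methyl member, 2.45 Å, and the 4-methoxyphenyl member, 2.46 Å, and the 4-methylphenyl member, 2.46 Å, and the benzyl member, 2.46 Å, and the 3-chlorophenyl member, 2.47 Å, and the difluoromethyl member, 2.47 Å, and the dimethoxymethyl member, 2.47 Å, about the same; the fluoro member, 2.57 Å.

You can also ask about the charges on the two ends of the chain, member against member. Look at C3 in three members: -0.25 e on C3 at the transition state of the fluoro member, -0.24 e on C3 at the transition state of the difluoromethyl member and -0.22 e on C3 at the transition state of the benzyl member. Now look at C4 in the same three: -0.10 e on C4 at the transition state of the fluoro member, -0.11 e on C4 at the transition state of the difluoromethyl member and -0.13 e on C4 at the transition state of the benzyl member.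

That leaves the third question. Now the reaction energies, in the same sorting as before. For the three members with a ring on the methylene you have a reaction energy for the 3-chlorophenyl member of -90.8 kcal/mol in electronic energy between the minima at the two ends of the path at ωB97M-V/def2-TZVP//B3LYP-D3(BJ)/def2-SVP in the gas phase, a reaction energy for the 4-methylphenyl member of -91.4 kcal/mol in electronic energy between the minima at the two ends of the path at ωB97M-V/def2-TZVP//B3LYP-D3(BJ)/def2-SVP in the gas phase and a reaction energy for the 4-methoxyphenyl member of -91.3 kcal/mol in electronic energy between the minima at the two ends of the path at ωB97M-V/def2-TZVP//B3LYP-D3(BJ)/def2-SVP in the gas phase. The members with a carbon outside a ring bring a reaction energy for the benzyl member of -90.0 kcal/mol in electronic energy between the minima at the two ends of the path at ωB97M-V/def2-TZVP//B3LYP-D3(BJ)/def2-SVP in the gas phase and a reaction energy for the dimethoxymethyl member of -90.7 kcal/mol in electronic energy between the minima at the two ends of the path at ωB97M-V/def2-TZVP//B3LYP-D3(BJ)/def2-SVP in the gas phase. Beside those stand a reaction energy for the difluoromethyl member of -92.0 kcal/mol in electronic energy between the minima at the two ends of the path at ωB97M-V/def2-TZVP//B3LYP-D3(BJ)/def2-SVP in the gas phase and a reaction energy for the (trimethylsilyl)methyl member of -92.2 kcal/mol in electronic energy between the minima at the two ends of the path at ωB97M-V/def2-TZVP//B3LYP-D3(BJ)/def2-SVP in the gas phase. There remains a reaction energy for the fluoro member of -95.1 kcal/mol in electronic energy between the minima at the two ends of the path at ωB97M-V/def2-TZVP//B3LYP-D3(BJ)/def2-SVP in the gas phase. Does the reaction energy go along with the barrier here?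

Among the eight members, in every pair that differs in both, the lower barrier in electronic energy above the complex of the two partners at ωB97M-V/def2-TZVP//B3LYP-D3(BJ)/def2-SVP in the gas phase goes with the lower reaction energy between the minima at the two ends of the path; in five further pairs the barrier differs though the reaction energy does not.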